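`O=[S:5]1(=O)[CH2:7][CH:10]=[CH:6][C:4](Br)=[CH:2][CH2:3]1`

Two bonds have to break, C7-S5 and C3-S5, in `O=[S:5]1(=O)[CH2:7][CH:10]=[CH:6][C:4](Br)=[CH:2][CH2:3]1>>O=[S:5]=O.Br/[C:4](=[CH:6]/[CH:10]=[CH2:7])[CH:2]=[CH2:3]`. Sulfur leaves with both its oxygens. The ring as drawn has seven atoms: S5, C7, C10, C6, C4, C2 and C3. Bromine is on C4. Along the carbon chain, C7-C10, C6-C4 and C2-C3 rise to double bonds, and C10-C6 and C4-C2 drop to single bonds.

The step drawn here, read from left to right, is a cheletropic loss of sulfur dioxide from a 2,7-dihydrothiepine 1,1-dioxide to a hexa-1,3,5-triene whose middle double bond is cis along the chain.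

The saddle point and the minima on both sides were optimised at B3LYP-D3(BJ)/def2-SVP in gas phase. Every other level here is a single point on those geometries. How high is the barrier to losing the sulfur dioxide? And how far does that number differ from level to level? I need my convention before any energy: barriers are counted from the reactant at its lowest located minimum; unless something else is named they are given in electronic energy, in the gas phase, at B3LYP-D3(BJ)/def2-SVP.

I take the shifts now, level by level. I start by taking the dispersion term away. At B3LYP-D3(BJ)/def2-SVP, in electronic energy, the D3(BJ) dispersion term raises the barrier, counted from the reactant at its lowest located minimum, by 1.6 kcal/mol. Next I change the basis set as well and arrive at B3LYP/6-31G(d). With B3LYP-D3(BJ)/def2-SVP as the reference, B3LYP/6-31G(d)//B3LYP-D3(BJ)/def2-SVP moves the barrier, counted from the reactant at its lowest located minimum, by no more than 0.8 kcal/mol, which counts as about the same, in electronic energy in the gas phase. Then I restore the dispersion term and take the basis set of B3LYP-D3(BJ)/def2-TZVP. With B3LYP-D3(BJ)/def2-SVP as the reference, B3LYP-D3(BJ)/def2-TZVP//B3LYP-D3(BJ)/def2-SVP gives a barrier, counted from the reactant at its lowest located minimum, that is 5.0 kcal/mol higher, in electronic energy in the gas phase. My final level is M06-2X/6-31G(d). With B3LYP-D3(BJ)/def2-SVP as the reference, M06-2X/6-31G(d)//B3LYP-D3(BJ)/def2-SVP gives a barrier, counted from the reactant at its lowest located minimum, that is 12.2 kcal/mol higher, in electronic energy in the gas phase.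

Now the barriers themselves, in the same order. I begin with a 20.3 kcal/mol barrier in electronic energy above the reactant at its lowest located minimum at B3LYP-D3(BJ)/def2-SVP in the gas phase. Next comes an 18.7 kcal/mol barrier in electronic energy above the reactant at its lowest located minimum at B3LYP/def2-SVP//B3LYP-D3(BJ)/def2-SVP in the gas phase. Then I have a 21.1 kcal/mol barrier in electronic energy above the reactant at its lowest located minimum at B3LYP/6-31G(d)//B3LYP-D3(BJ)/def2-SVP in the gas phase. The calculation also gives a 25.3 kcal/mol barrier in electronic energy above the reactant at its lowest located minimum at B3LYP-D3(BJ)/def2-TZVP//B3LYP-D3(BJ)/def2-SVP in the gas phase. My final barrier is a 32.5 kcal/mol barrier in electronic energy above the reactant at its lowest located minimum at M06-2X/6-31G(d)//B3LYP-D3(BJ)/def2-SVP in the gas phase.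

One question remains. How far apart do the two sides of the reaction lie? I keep the same order here. I begin with a reaction energy in electronic energy between the separate, relaxed molecules of the two sides at B3LYP-D3(BJ)/def2-SVP in the gas phase that comes to 11.3 kcal/mol. Next comes a reaction energy in electronic energy between the separate, relaxed molecules of the two sides at B3LYP/def2-SVP//B3LYP-D3(BJ)/def2-SVP in the gas phase that comes to 2.3 kcal/mol. Then I have a reaction energy in electronic energy between the separate, relaxed molecules of the two sides at B3LYP/6-31G(d)//B3LYP-D3(BJ)/def2-SVP in the gas phase that comes to 6.0 kcal/mol. After that I write down a reaction energy in electronic energy between the separate, relaxed molecules of the two sides at B3LYP-D3(BJ)/def2-TZVP//B3LYP-D3(BJ)/def2-SVP in the gas phase that comes to 15.0 kcal/mol. I end with a reaction energy in electronic energy between the separate, relaxed molecules of the two sides at M06-2X/6-31G(d)//B3LYP-D3(BJ)/def2-SVP in the gas phase that comes to 19.2 kcal/mol. Outside that comparison, ωB97M-V/def2-TZVP, which benchmarks usually find more accurate, gives this step a barrier of 37.5 kcal/mol and a reaction energy of +19.7 kcal/mol on the same geometries.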